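`C[C:8]#[N+:2][O-:5].O=C1C=C(Br)C(=O)[CH:9]=[CH:1]1`

The methyl group sits on C8, the carbon of a nitrile oxide. C8 is triple-bonded to N2, which bears the formal positive charge, and N2 is bonded to O5, which bears the formal negative charge. C8 bears no hydrogen, and N2 has only C8 and O5 as neighbours. The partner is a bromoquinone: a six-membered ring with two carbonyl groups and two ring double bonds. One of these double bonds carries the bromine on one of its carbons. The other joins C1 and C9, each of which bears one hydrogen and stands next to a carbonyl carbon. The carbonyl carbon beside C9 is also bonded to the bromine-bearing carbon, while the carbonyl carbon beside C1 is also bonded to the ring carbon that carries a hydrogen on the brominated double bond. The reaction as drawn is `C[C:8]#[N+:2][O-:5].O=C1C=C(Br)C(=O)[CH:9]=[CH:1]1>>C[C:8]1=[N:2][O:5][C@@H:9]2C(=O)C(Br)=CC(=O)[C@H:1]12`. The end atoms C8 and O5 of the three-atom chain add across C1-C9, the bromine-free double bond of the ring. The labels fix the orientation: O5 goes to C9 and C8 goes to C1. The new bonds close a five-membered ring of C8, N2, O5, C9 and C1, fused to the six-membered ring along C1-C9. The methyl group stays on C8, the bromine stays on its ring carbon and both carbonyl groups remain. The drawn product still holds one ring carbon-carbon double bond, the one with the bromine, and the formal charges on N2 and O5 are gone. C1 and C9 each keep their hydrogen and are stereocentres as drawn. At the saddle point the reacting atoms form a ring of five atoms: C8, N2, O5, C9 and C1. No structure was relaxed in a solvent: each number there rests on single points at the gas-phase geometries and is set against the gas phase; energies are electronic, at B3LYP-D3(BJ)/def2-SVP, the barrier counted from the complex of the two partners; 0.5 kcal/mol or less counts as about the same. For the addition of C8 and O5 across C1-C9 the calculation gives a barrier of 13.6 kcal/mol in the gas phase. The conductor-like model raises the barrier by 0.2 kcal/mol in acetonitrile and raises it by 0.1 kcal/mol in toluene: both count as about the same as in the gas phase. SMD raises the barrier by 0.4 kcal/mol in acetonitrile and raises it by 0.7 kcal/mol in toluene: the first counts as about the same as in the gas phase. For toluene SMD leaves the barrier 0.6 kcal/mol above the conductor-like model's, the larger of the two gaps between the models. By charge is meant the IAO charge. The labelled atoms are the methyl-bearing carbon C8, the nitrogen N2 and the oxygen O5 of the nitrile oxide and the two hydrogen-bearing ring carbons C1 and C9 of the quinone; at them C8-C1 and O5-C9 form, C8-N2 drops to a double bond and C1-C9 drops to a single bond. Signs aside, the labelled atoms bear about as much charge at the transition state as at the reactant end of the path. In every 100 steps computed alike whose labelled atoms bear about as much charge, signs aside, at the transition state, acetonitrile in the conductor-like model lowers the barrier in 47, raises it in 18 and leaves it about the same in 35: this step belongs to the 35 with about the same barrier; in SMD acetonitrile leaves this step's barrier about the same.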